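`[H]/N=[C:2](\N)[NH:6][CH2:5][NH2:7]`

C2-N7 has to form, N6-C2 and C5-N7 have to break, and you read all three off this reaction: `[H]/N=[C:2](\N)[NH:6][CH2:5][NH2:7]>>[NH:6]=[CH2:5].N=[C:2](N)[NH2:7]`. The steps of one class all share one pattern of changing bonds between the same elements; in this step a carbon-nitrogen bond forms, two carbon-nitrogen bonds break and a carbon-nitrogen single bond becomes a double bond; the members are steps that start from one molecule, taken from a public data set and computed anew. In the steps of one class the same bonds change and the same ones share an atom; the members have at most 10 non-hydrogen atoms. What are you looking at on the left? The reactant `[H]/N=[C:2](\N)[NH:6][CH2:5][NH2:7]` is a substituted guanidine: C2 carries a doubly bonded imine nitrogen, an amino group and N6. Now follow the chain from there. N6 bears one hydrogen and links C2 to C5, C5 is a methylene carbon, and N7 is the terminal amino group on C5. Where does N7 end up? You see C2-N7 form and C5-N7 break in the same step, which hands N7 from the methylene carbon to the guanidine carbon. N6-C2 breaks in that step too. At the saddle point the reacting atoms C2, N6, C5 and N7 form a ring of four atoms. And what comes apart? Two molecules do. One is methanimine `[CH2:5]=[NH:6]`, where C5-N6 has risen to a double bond. The other is guanidine `N=[C:2](N)[NH2:7]`, with N7 as the new amino group on C2. Electronic energies in the gas phase, barriers from the minimum at the reactant end of the path; both levels on geometries from B3LYP-D3(BJ)/def2-SVP. 63.2 kcal/mol at B3LYP/def2-SVP, 62.2 kcal/mol at B3LYP-D3(BJ)/def2-SVP: this step's barrier moves by -1.0 kcal/mol between the two. Over 162 steps of the class, computed alike, that change has a median of -0.7 kcal/mol; its middle eight tenths run from -1.6 kcal/mol to +0.2 kcal/mol: this step lies inside that span. Here the allowance outweighs the class's median move, -0.7 kcal/mol; what carries over to a next step computed alike is the barrier at B3LYP/def2-SVP plus the class's median, with an allowance of 0.9 kcal/mol, as an estimate of the barrier at B3LYP-D3(BJ)/def2-SVP: the sum lay that near in eight of ten or more of the steps counted. 1.0 kcal/mol is this step's miss with nothing added, 0.3 kcal/mol its miss with the median added (63.2 kcal/mol gives 62.5 kcal/mol, against 62.2 kcal/mol at B3LYP-D3(BJ)/def2-SVP); the second is within the allowance. This step is itself among the 162 steps counted.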